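`CO[C:4]1=[C:6](COC(C)=O)[CH2:3][S:7](=O)(=O)[CH2:1]1>>CO[C:4]([C:6](COC(C)=O)=[CH2:3])=[CH2:1].O=[S:7]=O`

`CO[C:4]1=[C:6](OC(C)C)[CH2:3][S:7](=O)(=O)[CH2:1]1>>CO[C:4]([C:6](OC(C)C)=[CH2:3])=[CH2:1].O=[S:7]=O`

Read from left to right, both reactions drawn here are of one class: each is a cheletropic loss of sulfur dioxide from a 3-sulfolene to a diene.

Both reactions start from the same core: a five-membered cyclic sulfone with a methoxy group on its carbon-carbon double bond. Around the ring the atoms run S7, C1, C4, C6, C3 and back to S7; S7 bears two oxygens, C4 carries the methoxy group, and C6-C4 is the ring's double bond. C1 and C3 are methylene carbons, each joined to sulfur. The same bonds change in both reactions: C3-S7 and C1-S7 break, and no new bond forms between atoms that were apart. C3-C6 rises to a double bond, C4-C1 rises to a double bond, and C6-C4 drops to a single bond. The products are sulfur dioxide, made up of S7 and its two oxygens, and an open-chain diene with methylene ends at C1 and C3 and the methoxy group on C4. The one group that is changed sits on C6. In the acetoxymethyl member it is an acetoxymethyl group, bound to C6 through its methylene carbon; in the isopropoxy member it is an isopropoxy group, bound to C6 through its oxygen. C6 is an end of neither breaking bond; it stands next to C3, an end of C3-S7.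

Either member's barrier starts from the reactant at its lowest located minimum; no lower barrier is named where the two lie within 1.0 kcal/mol; every barrier below is an electronic energy at B3LYP-D3(BJ)/def2-SVP; both media are asked on one set of geometries, optimised in the gas phase. In the gas phase, the acetoxymethyl member has a barrier of 15.0 kcal/mol and the isopropoxy member one of 18.1 kcal/mol; the acetoxymethyl member's is the lower by 3.1 kcal/mol. The acetoxymethyl member's barrier stands at 15.6 kcal/mol and the isopropoxy member's at 18.1 kcal/mol in a conductor-like polarizable continuum model of toluene; the acetoxymethyl member's is the lower by 2.5 kcal/mol. The acetoxymethyl member's barrier moves by +0.6 kcal/mol from the gas phase to the conductor-like model of toluene, the isopropoxy member's by 0.0 kcal/mol; with its sign, as the isopropoxy member's barrier less the acetoxymethyl member's, the gap reads +3.1 kcal/mol and then +2.5 kcal/mol: a move of 0.6 kcal/mol. Taking the counted pairs of the class together, 397 pairs of 293 reactions, the median size of a barrier's move is 0.6 kcal/mol, that of a gap's move 0.4 kcal/mol; 0.8 kcal/mol or less holds for eight of ten gaps; the order that is called in the gas phase, in 225 pairs, stands in the conductor-like model of toluene in 197, is turned round in none and is too close to call in 28; the count holds this pair too. Where a further pair of the class comes in, the gap in the conductor-like model of toluene is estimated as the gap in the gas phase, plus or minus 0.8 kcal/mol in eight cases of ten; against a gap's 0.4 kcal/mol, a barrier's own median move is 0.6 kcal/mol: more, but not twice as much; none of these numbers says how accurate the continuum model is. Here the gap moves by 0.6 kcal/mol and so lies within the 0.8 kcal/mol that eight of ten keep; the pair's order holds: the acetoxymethyl member has the lower barrier in the gas phase and in the conductor-like model of toluene.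

How often such an estimate holds was counted on some computed cases of the class; for further cases it may hold less often.

Outside that comparison, on the same geometries, the more reliable ωB97M-V/def2-TZVP gives gas-phase barriers of 29.6 kcal/mol for the acetoxymethyl member and 32.4 kcal/mol for the isopropoxy member.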